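The bonds to make in `CC(=O)[N-:7]/[N+:3](C)=[N:4]/C.C[Se][CH:8]=[CH2:1]>>C[Se][C@@H:8]1[N:4](C)[N:3](C)[N:7](C(C)=O)[CH2:1]1` are N4-C8 and N7-C1.

The step drawn here, read from left to right, is a 1,3-dipolar cycloaddition of an azimine to an alkene.

N4-N3 drops to a single bond, and C8-C1 drops to a single bond. The azimine is an open chain of three nitrogens. N7 at one end carries the acetyl group and the formal negative charge. N3 in the middle carries a methyl group and the formal positive charge, and it is double-bonded to N4. N4 at the other end carries a methyl group. The alkene is methyl vinyl selenide: C8 carries the methylseleno group and one hydrogen, and C1 is the methylene end. New in the product is a five-membered ring of three nitrogens and two carbons, with no formal charges. N4 now bears its methyl group and C8, N7 bears its acetyl group and C1, and C8, now a stereocentre, bears the methylseleno group, one hydrogen, N4 and C1. The transition state has the exo shape, with methylseleno as the reference group.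

The two barriers told here count from the separated molecules; in this class two molecules meet at the saddle point; all at B3LYP-D3(BJ)/def2-SVP in the gas phase, the geometries and harmonic frequencies too. At absolute zero the vibrations still hold energy, the zero-point energy; its change up to the saddle point corrects the electronic barrier. In electronic energy the barrier is 5.2 kcal/mol, with zero-point energy 6.7 kcal/mol: this step's correction comes to +1.5 kcal/mol. Counted over 198 of the class's steps, the correction has a median of +1.6 kcal/mol; the middle four fifths reach from +1.2 kcal/mol to +2.0 kcal/mol; the step told here lies inside that range. With only the electronic barrier of a further step in hand: add 1.6 kcal/mol, keep 0.4 kcal/mol as margin; at least four of five counted steps lay inside. Applied here the rule yields 6.8 kcal/mol, the calculation 6.7 kcal/mol; that leaves 0.1 kcal/mol, which is inside the margin. On the same geometries the more reliable ωB97M-V/def2-TZVP gives this step an electronic barrier of 12.6 kcal/mol.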